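`[CH2:1]=[O+:6][O-:7].Fc1c(F)c(F)c([CH:9]=[CH2:3])c(F)c1F>>Fc1c(F)c(F)c([CH:9]2[CH2:1][O:6][O:7][CH2:3]2)c(F)c1F`

`[CH2:1]=[O+:6][O-:7].c1csc([CH:9]=[CH2:3])c1>>c1csc([CH:9]2[CH2:1][O:6][O:7][CH2:3]2)c1`

Taken from left to right as drawn, each of the two reactions is a 1,3-dipolar cycloaddition of a carbonyl oxide to an alkene.

The pentafluorophenyl member carries a pentafluorophenyl group on C9 where the 2-thienyl member carries a 2-thienyl group, and this is the single change between the two drawings. The pentafluorophenyl group is a six-membered carbon ring with fluorine on five of its carbons; the sixth ring carbon is bonded to C9. The 2-thienyl group is a five-membered ring of four carbons and one sulfur, and the ring carbon next to sulfur is bonded to C9. The left-hand side of each reaction holds two separate molecules: the carbonyl oxide, with C1 doubly bonded to the positively charged O6 and O6 singly bonded to the negatively charged O7, and an alkene with a double bond between C9 and C3. The right-hand side holds one uncharged molecule with a five-membered ring, its atoms in the sequence C9, C1, O6, O7, C3. Two bonds form, C1-C9 and O7-C3. C1-O6 drops to a single bond, and C9-C3 drops to a single bond. The formal charges on O6 and O7 are gone. The changed group stands directly on C9, an atom whose bonds change: an alkene carbon on the left-hand side, a ring carbon on the right-hand side.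

The four reaction energies are electronic energies, computed at B3LYP-D3(BJ)/def2-SVP; either member's reaction energy is a difference between the separate, relaxed molecules of the two sides: right-hand side less left-hand side; the structures of reactants and products were optimised once, in the gas phase, and both media use them; reaction energies are ranked with their signs, the more negative being the lower, and not ranked at 1.0 kcal/mol or less apart. In the gas phase the pentafluorophenyl member shows a reaction energy of -64.0 kcal/mol, the 2-thienyl member one of -63.0 kcal/mol: a difference of 1.0 kcal/mol, too close to call. The pentafluorophenyl member has a reaction energy of -62.4 kcal/mol in a conductor-like polarizable continuum model of toluene, the 2-thienyl member one of -60.8 kcal/mol: a difference of 1.6 kcal/mol, and the pentafluorophenyl member lies lower. On paper, the 2-thienyl member's reaction forwards and the pentafluorophenyl member's backwards add up to an exchange, whose energy is the 2-thienyl member's reaction energy less the pentafluorophenyl member's. As the medium changes, the pentafluorophenyl member's reaction energy shifts by +1.6 kcal/mol, the 2-thienyl member's by +2.2 kcal/mol; the difference reads +1.0 kcal/mol in the gas phase and +1.6 kcal/mol in the conductor-like model of toluene and so changes by 0.6 kcal/mol. From 175 reactions of this class 196 pairs were formed and counted: a pair's difference changes by a median of 0.3 kcal/mol, against 2.3 kcal/mol for a reaction energy alone, both as sizes; in eight pairs out of ten the change is 0.6 kcal/mol or less; for the 136 pairs that can be ranked in the gas phase, the ranking in the conductor-like model of toluene is the same in 130, reversed in none and too close to call in 6; the pairs counted for the class include this pair. Looking ahead to the next pair of this class, take the difference in the conductor-like model of toluene to be its value in the gas phase: within 0.6 kcal/mol of that value eight times out of ten; the ranking is kept in 130 of 136 ranked pairs; single reaction energies are shifted at least twice as much, 2.3 kcal/mol against 0.3 kcal/mol in the median; the 0.6 kcal/mol reflects how the differences scatter, not how accurate the continuum model is. The rule, applied to this pair, misses by 0.6 kcal/mol, within the 0.6 kcal/mol allowed; in the gas phase no lower member can be named, while in the conductor-like model of toluene the pentafluorophenyl member lies lower.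

How often such an estimate holds was counted on some computed cases of the class; for further cases it may hold less often.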